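The nitrone `CC[N+:8](=[CH2:3])[O-:7]` carries an ethyl group on N8, and its carbon end C3 is an unsubstituted methylene. The alkyne `Fc1ccccc1[C:4]#[CH:2]` is terminal: C2 bears one hydrogen, and C4 bears a phenyl ring with a fluorine on the ring carbon ortho to the alkyne. The whole step is drawn as `CC[N+:8](=[CH2:3])[O-:7].Fc1ccccc1[C:4]#[CH:2]>>CC[N:8]1[CH2:3][CH:2]=[C:4](c2ccccc2F)[O:7]1`. The step drawn here, read from left to right, is a 1,3-dipolar cycloaddition of a nitrone to an alkyne. On the left stand two separate molecules. The nitrone is drawn with a positive formal charge on N8, a negative formal charge on O7 and a double bond between N8 and C3; the alkyne has a triple bond between C2 and C4. On the right stands one neutral molecule, `CC[N:8]1[CH2:3][CH:2]=[C:4](c2ccccc2F)[O:7]1`, with a ring of five atoms that holds N8, C3, C2, C4 and O7. Two bonds are new on the product side: C3-C2 forms between the methylene carbon and the terminal alkyne carbon, and O7-C4 forms between the oxygen and the aryl-bearing alkyne carbon. No pair of atoms bonded on the left stands unbonded on the right. C3-N8 drops to a single bond. C2-C4 drops to a double bond, which lies inside the ring. The formal charges on N8 and O7 are gone in the product. Throughout this class two molecules become one; both reaction energies are differences between the separate, relaxed molecules of the two sides, product side less reactant side; geometries, harmonic frequencies and energies are all computed at B3LYP-D3(BJ)/def2-SVP in the gas phase. This step's reaction energy is -51.7 kcal/mol in electronic energy and -47.8 kcal/mol with zero-point energy: a correction of +3.9 kcal/mol. Zero-point energy is what vibrations hold even at absolute zero; two molecules end as one, so free motion has turned into further vibrations, and the product side holds more zero-point energy. For the 22,029 computed steps of whatever class in which two molecules become one, the largest with 28 non-hydrogen atoms, the median correction is +4.5 kcal/mol, four in five from +3.4 kcal/mol to +5.6 kcal/mol; without a class to go by, the estimate is the electronic reaction energy plus 4.5 kcal/mol, give or take 1.1 kcal/mol. That margin comes from the classes counted, most of them cycloadditions, and holds less often outside them. Within the class, over 424 counted steps, the correction has its median at +3.9 kcal/mol; +3.3 kcal/mol to +4.3 kcal/mol holds four of five; this step lies inside that range. For a further step of the class: add 3.9 kcal/mol to its electronic reaction energy to obtain the one with zero-point energy; margin 0.6 kcal/mol, that range's farthest reach from its median; the two margins come from how far the corrections scatter; the error of the level itself is in neither. For this step the count of molecules alone leads to -47.2 kcal/mol, the calculation to -47.8 kcal/mol: a gap of 0.6 kcal/mol, inside the count's margin of 1.1 kcal/mol. With the class's median, -51.7 kcal/mol plus 3.9 kcal/mol, the estimate for this step, -47.8 kcal/mol, meets the computed value to the tenth; on this step the class's rule is the closer of the two.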